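Three bonds are at stake in `CC(C)[C@H:9]1[CH:8]=[CH:1][CH2:5][CH:7]=[CH:2]1>>CC(C)[c:9]1[cH:8][cH:1][cH:5][cH:7][cH:2]1.[H][H]`: H9-H5 has to be made, and H9-C9 and C5-H5 have to be broken. The step drawn here, read from left to right, is a loss of dihydrogen from a cyclohexa-1,4-diene to an arene.

The reactant is a six-membered carbon ring. Going round it from C9, one meets C8, C1, C5, C7, C2 and then C9 again. C8-C1 and C7-C2 are its two double bonds. C9 and C5 are the two saturated ring carbons, three ring bonds apart in either direction: C9 is joined to C8 and C2, C5 to C1 and C7. C9 carries the ring's one substituent, an isopropyl group, and one hydrogen, H9. C5 is a methylene carbon with two hydrogens, H5 and another that stays on that carbon through the step. The carbons of the isopropyl group have no labels and take no part in the bond changes. C8, C1, C7 and C2 each bear one hydrogen, and these four hydrogens stay where they are.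

The two departing hydrogens leave from two different carbons, H9 from C9 and H5 from C5, and they end up bonded to each other as one molecule of dihydrogen, `[H][H]`. The ring bonds change too. C9-C8, C9-C2, C1-C5 and C5-C7 go from single bonds to arene ring bonds, and C8-C1 and C7-C2 go from double bonds to arene ring bonds. What is new in `CC(C)[c:9]1[cH:8][cH:1][cH:5][cH:7][cH:2]1` is the arene ring of the same six carbons, with C9 bearing the isopropyl group and no hydrogen, and C5 bearing one hydrogen.

Gas phase, electronic energies, barriers from the reactant at its lowest located minimum; the geometries come from B3LYP-D3(BJ)/def2-SVP. Between B3LYP-D3(BJ)/def2-SVP and ωB97M-V/def2-TZVP this step's barrier moves by +3.2 kcal/mol: from 45.3 kcal/mol to 48.5 kcal/mol. For that change the class's median is +3.6 kcal/mol over 73 steps computed alike; eight of ten lie between +3.2 kcal/mol and +4.0 kcal/mol; this step lies at the lower edge of that span. The barrier at B3LYP-D3(BJ)/def2-SVP with the class's median added came within 0.4 kcal/mol of the barrier at ωB97M-V/def2-TZVP in eight of ten or more of these steps: allow for as much on a next step of the class. On this step itself 45.3 kcal/mol with the median added gives 48.9 kcal/mol, 0.4 kcal/mol from the 48.5 kcal/mol at ωB97M-V/def2-TZVP: within that allowance.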